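`CC(C)Oc1cc[c:9]([O:1][C:5](C)=[S:4])cc1`

Let me look at what is drawn. Ring carbon C9 carries O1, and the ring carbon opposite C9 carries an isopropoxy group. O1 links C9 to C5. C5 bears a methyl group and is double-bonded to S4. The reaction as drawn is `CC(C)Oc1cc[c:9]([O:1][C:5](C)=[S:4])cc1>>CC(C)Oc1cc[c:9]([S:4][C:5](C)=[O:1])cc1`.

On the right, S4 is bonded to C9 and O1 is bonded to C5 alone. I read the changes off the two sides. C9-S4 forms. C9-O1 breaks. O1-C5 rises to a double bond. C5-S4 drops to a single bond. The isopropoxy group stands in the same place on both sides. The step drawn here, read from left to right, is a 1,3 shift of an aryl group from oxygen to sulfur in O-aryl thiono compounds.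

This step has one saddle point. It and the minima on both sides were optimised at B3LYP-D3(BJ)/def2-SVP. Every other level here is a single point on those structures.

My questions are plain. How high is the barrier at the level of the geometry? What does each other level give for this saddle point? By how much does each barrier differ from the first one, and in which direction?

Energies are given in electronic energy at B3LYP-D3(BJ)/def2-SVP in the gas phase and a barrier is counted from the reactant at its lowest located minimum, unless something else is named. I begin with the level of the geometry, and the calculation gives a barrier of 44.0 kcal/mol in electronic energy above the reactant at its lowest located minimum at B3LYP-D3(BJ)/def2-SVP in the gas phase. I keep that functional and change the basis set. There I find a barrier of 42.0 kcal/mol in electronic energy above the reactant at its lowest located minimum at B3LYP-D3(BJ)/def2-TZVP//B3LYP-D3(BJ)/def2-SVP in the gas phase. Now I switch functional and return to the first basis set. This brings a barrier of 45.2 kcal/mol in electronic energy above the reactant at its lowest located minimum at PBE0-D3(BJ)/def2-SVP//B3LYP-D3(BJ)/def2-SVP in the gas phase. The third functional comes with two basis sets. The first of them yields a barrier of 46.2 kcal/mol in electronic energy above the reactant at its lowest located minimum at ωB97X-D/6-311+G(d,p)//B3LYP-D3(BJ)/def2-SVP in the gas phase. The second yields a barrier of 46.7 kcal/mol in electronic energy above the reactant at its lowest located minimum at ωB97X-D/def2-TZVP//B3LYP-D3(BJ)/def2-SVP in the gas phase.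

Where does the product lie against the reactant? I take the levels in the same order. I start from a reaction energy that comes to -11.8 kcal/mol in electronic energy between the reactant and the product, each at its lowest located minimum at B3LYP-D3(BJ)/def2-SVP in the gas phase. The second basis set brings a reaction energy that comes to -14.3 kcal/mol in electronic energy between the reactant and the product, each at its lowest located minimum at B3LYP-D3(BJ)/def2-TZVP//B3LYP-D3(BJ)/def2-SVP in the gas phase. The second functional yields a reaction energy that comes to -12.0 kcal/mol in electronic energy between the reactant and the product, each at its lowest located minimum at PBE0-D3(BJ)/def2-SVP//B3LYP-D3(BJ)/def2-SVP in the gas phase. The third functional has a reaction energy that comes to -13.1 kcal/mol in electronic energy between the reactant and the product, each at its lowest located minimum at ωB97X-D/6-311+G(d,p)//B3LYP-D3(BJ)/def2-SVP in the gas phase. On its second basis set I note a reaction energy that comes to -13.7 kcal/mol in electronic energy between the reactant and the product, each at its lowest located minimum at ωB97X-D/def2-TZVP//B3LYP-D3(BJ)/def2-SVP in the gas phase.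

Now I set each barrier against the one at the level of the geometry, in the same order. I note that in electronic energy in the gas phase, the change from B3LYP-D3(BJ)/def2-SVP to B3LYP-D3(BJ)/def2-TZVP//B3LYP-D3(BJ)/def2-SVP lowers the barrier, counted from the reactant at its lowest located minimum, by 2.0 kcal/mol. The second functional comes next. Here, in electronic energy in the gas phase, the change from B3LYP-D3(BJ)/def2-SVP to PBE0-D3(BJ)/def2-SVP//B3LYP-D3(BJ)/def2-SVP raises the barrier, counted from the reactant at its lowest located minimum, by 1.2 kcal/mol. Then the third functional, with its first basis set. I write down that in electronic energy in the gas phase, the change from B3LYP-D3(BJ)/def2-SVP to ωB97X-D/6-311+G(d,p)//B3LYP-D3(BJ)/def2-SVP raises the barrier, counted from the reactant at its lowest located minimum, by 2.2 kcal/mol. One level remains, and in electronic energy in the gas phase, the change from B3LYP-D3(BJ)/def2-SVP to ωB97X-D/def2-TZVP//B3LYP-D3(BJ)/def2-SVP raises the barrier, counted from the reactant at its lowest located minimum, by 2.7 kcal/mol.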